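`[F:9][C:8][F:7].CC[C:5]#[C:1]C1CC1`

Start with what the drawing actually shows, and with nothing else. C8 carries two fluorine atoms, F7 and F9, and no other substituent. C5 and C1 are joined by a triple bond. C5 bears an ethyl group and C1 a cyclopropyl group. The reaction as drawn is `[F:9][C:8][F:7].CC[C:5]#[C:1]C1CC1>>CC[C:5]1=[C:1](C2CC2)[C@:8]1([F:9])[F:7]`. The step drawn here, read from left to right, is an addition of a singlet carbene to an alkyne (a cyclopropene forms). Two bonds form, C8-C5 and C8-C1. In the drawn ring, C5-C1 is a double bond.

What might one foresee from these structures alone? The forecaster reasoned that lone pairs on fluorine should make the carbene sluggish. It expected the cost of bending the alkyne substituents and closing the ring to raise the barrier above that of a bare carbene. The forecaster judged the cyclopropyl group on C1 a somewhat better donor than the ethyl group on C5. It reasoned that the electrophilic C8 should bond first to C1, so that C8-C1 would change before C8-C5, though it probably had the polarity backwards: a better donor on C1 tends to make the far carbon, C5, the more nucleophilic one. The forecaster expected an early transition state, since the addition should be strongly downhill and the carbene electrophilic. It expected the path to run in one stage, and it pictured no hidden intermediate on the way to the ring.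

Claims like these need testing, and the conventions come first: energies are given in electronic energy at B3LYP-D3(BJ)/def2-SVP in the gas phase, unless something else is named, and a barrier is counted from the complex of the two partners. Further, by bond order is meant the Wiberg bond order in the IAO basis, by charge the IAO charge.

Where does the transition state lie? The transition state lies at 32% of the stretch of the path in which the bonds change. What do C8-C5 and C8-C1 look like there? At 32% of the stretch of the path in which the bonds change the electronic energy at B3LYP-D3(BJ)/def2-SVP in the gas phase is 5.2 kcal/mol above the complex of the two partners, with C8-C5 at 1.97 Å (bond order 0.41), C8-C1 at 2.52 Å (0.29). How far have these two forming bonds moved by then? The blind forecast that the transition state would be early holds: the two forming bonds have made 32% of their change in bond order at the transition state, on average: by that measure (under 40% early, over 60% late) it is early; where it lies on the way, in per cent of the stretch, is another measure.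

How high is the barrier? The calculation gives a barrier of 10.1 kcal/mol in electronic energy above the complex of the two partners at ωB97M-V/def2-TZVP//B3LYP-D3(BJ)/def2-SVP in the gas phase. The path itself has a barrier of 5.2 kcal/mol in electronic energy above the complex of the two partners at B3LYP-D3(BJ)/def2-SVP in the gas phase. The blind forecast of 12.0 kcal/mol for the barrier in electronic energy above the complex of the two partners at B3LYP-D3(BJ)/def2-SVP in the gas phase came out 6.8 kcal/mol too high.

Do C8-C5 and C8-C1 change together or one after the other? The blind forecast that C8-C1 would change before C8-C5 along the path has the numbers leaning against it: they put C8-C5 ahead, though not by enough on every measure for a firm call. Now the shape of the path: the forecast that the path would run in one stage does not hold: the path runs in two stages through a single transition state, with no minimum between them.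

What has become of C8-C5 and C8-C1 further along? At 96% of the stretch of the path in which the bonds change the electronic energy at B3LYP-D3(BJ)/def2-SVP in the gas phase is 21.5 kcal/mol below the complex of the two partners, with C8-C5 at 1.42 Å (bond order 1.04), C8-C1 at 1.66 Å (0.86). At 96% of that stretch the path is not yet at its end: the energy there lies 31.1 kcal/mol above the minimum at the product end of the path. The step has a reaction energy of -52.6 kcal/mol in electronic energy between the minima at the two ends of the path at B3LYP-D3(BJ)/def2-SVP in the gas phase.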